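Look at the drawing with me, and start with the groups on the reacting atoms: `COc1ccc([Se@@:6]([CH2:1][CH3:2])=[O:3])cc1>>[CH2:2]=[CH2:1].COc1ccc([Se:6][OH:3])cc1`. As drawn, from left to right, this step is a selenoxide syn elimination. What does selenium carry on the left? Se6 bears an ethyl group through C1, an oxygen, O3, drawn with a double bond, and a benzene ring with a methoxy group para to selenium. It is drawn with a defined configuration. And what stands next to C1? C2 is the methyl end of that ethyl group, and H2 is one of its three hydrogens. O3 carries no hydrogen on the left.

What do you find on the right? Two molecules stand there. One is ethene, built from C1 and C2, each now a methylene end. The other is the selenium compound, in which Se6 holds the ring and a hydroxyl group made of O3 and the former H2, and the configuration mark is gone.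

Which bond is new? H2-O3 forms. Which bonds are gone? H2-C2 breaks, and C1-Se6 breaks. What happens between the two carbons? C2-C1 rises to a double bond. And the selenium-oxygen bond? It is drawn double on the left and single on the right.

A single level serves throughout, B3LYP-D3(BJ)/def2-SVP in the gas phase, for geometries and harmonic frequencies too; the two reaction energies told here are taken between the separate, relaxed molecules of the two sides, as the product side's energy less the reactant side's; in this class one molecule becomes two. This step's reaction energy: 7.0 kcal/mol in electronic energy, 4.3 kcal/mol with zero-point energy; the correction is -2.7 kcal/mol. Every vibration keeps some energy even at absolute zero, its zero-point energy; two molecules made from one have fewer vibrations together than the one had. Class aside, over 8,144 computed steps in which one molecule becomes two, none larger than 24 non-hydrogen atoms, the middle one of the corrections is -3.8 kcal/mol; four in five stay between -5.0 kcal/mol and -2.4 kcal/mol; for a step whose class is not counted, that gives: electronic reaction energy less 3.8 kcal/mol, margin 1.4 kcal/mol. -2.3 kcal/mol is the median correction of 106 counted steps of this one class; four in five of them lie from -2.7 kcal/mol to -1.9 kcal/mol; this step's own correction lies at the lower end of that range. On a further step of the class the estimate of the reaction energy with zero-point energy is its electronic reaction energy less 2.3 kcal/mol, give or take 0.4 kcal/mol, that range's farthest reach from its median; it is the correction's spread that the margin measures: how accurate the reaction energy is at this level is another matter. For this step the count of molecules alone leads to 3.2 kcal/mol, the calculation to 4.3 kcal/mol: a gap of 1.1 kcal/mol, inside the count's margin of 1.4 kcal/mol. The class's rule, worked likewise: 7.0 kcal/mol less 2.3 kcal/mol gives 4.7 kcal/mol, 0.4 kcal/mol from the computed 4.3 kcal/mol, inside the class's margin of 0.4 kcal/mol; of the two the class's rule lands nearer.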